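The forecaster had the structures, the bonds that change, the level, the medium and the question before it; it had no number from the calculation. The step is `C=CC[N+:5](=[CH2:9])[O-:3].O=[N+]([O-])/[CH:7]=[CH:2]/C(F)(F)F>>C=CC[N:5]1[CH2:9][C@@H:2](C(F)(F)F)[C@H:7]([N+](=O)[O-])[O:3]1`. The step drawn here, read from left to right, is a 1,3-dipolar cycloaddition of a nitrone to an alkene. Partner A is `C=CC[N+:5](=[CH2:9])[O-:3]`, which bears O3, N5 and C9, and partner B is `O=[N+]([O-])/[CH:7]=[CH:2]/C(F)(F)F`, which bears C2 and C7. In partner A an allyl group stands on N5, and C9 is a methylene end. In partner B the nitro group stands on C7 and the trifluoromethyl group on C2. The new bonds are C9-C2 and O3-C7, and they close a five-membered ring through N5.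

The forecaster reasoned that the nitro group on C7 would pull density out of the double bond and make C2 the electrophilic end. The trifluoromethyl group on C2 was thought to reinforce that polarization, probably mistakenly, since an electron-withdrawing group there tends to polarize the double bond the opposite way. The forecaster expected partner A to supply the electrons, with C9 as a good nucleophilic match for C2, though that view of C9 is probably mistaken, since the nucleophilic end of a nitrone is the oxygen. From those premises one would then expect a clearly asynchronous transition state. The forecaster expected C9-C2 to be well developed there, and it expected O3-C7 to trail at a clearly greater length. The forecaster reasoned that oxygen would bond to the nitro-bearing carbon with less driving force until the C9-C2 bond had built up negative charge on C7. The forecaster reasoned that well-matched partners and a strongly exothermic step should hold the barrier down. With one bond advanced and the other lagging, the forecaster judged the transition state central overall.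

In the calculation, the path has a single stage, and the saddle point on it carries a single imaginary frequency of 326i cm-1. As to the carbon-carbon contact, the optimised structure has C9-C2 at 2.11 Å at the transition state. The forecast of 2.10 Å for C9-C2 is 0.01 Å shorter than the calculated value and counts as a hit. The carbon-oxygen contact stands at O3-C7 at 2.11 Å. The forecast of 2.45 Å for O3-C7 is 0.34 Å longer than the calculated value. The ring as closed has C9-C2 at 1.54 Å at the product end of the path and O3-C7 at 1.40 Å.

For the energies that come next, the setting, unless another is named: electronic energy, ωB97M-V/def2-TZVP//B3LYP-D3(BJ)/def2-SVP, the gas phase, with a barrier measured from the complex of the two partners. Reshaping the partners for the saddle point has its price: the electronic distortion energy of partner A at B3LYP-D3(BJ)/def2-SVP in the gas phase, 13.0 kcal/mol, and that of partner B, 12.1 kcal/mol, are about the same. Set against this stands an electronic interaction energy of -30.5 kcal/mol between the two distorted partners at the transition state at B3LYP-D3(BJ)/def2-SVP in the gas phase. The climb comes out as a barrier that comes to 10.7 kcal/mol above the complex of the two partners, in electronic energy at ωB97M-V/def2-TZVP//B3LYP-D3(BJ)/def2-SVP in the gas phase. The blind forecast of 13.0 kcal/mol for the barrier in electronic energy above the complex of the two partners at ωB97M-V/def2-TZVP//B3LYP-D3(BJ)/def2-SVP in the gas phase lies 2.3 kcal/mol over the calculated value.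

On the frontier orbitals of the two partners, the gap from the HOMO of partner A to the LUMO of partner B at B3LYP-D3(BJ)/def2-SVP, 2.8 eV, is smaller than the gap from the HOMO of partner B to the LUMO of partner A at B3LYP-D3(BJ)/def2-SVP, 8.0 eV. For what comes next, charges are IAO charges and bond orders are Wiberg bond orders in the IAO basis, at B3LYP-D3(BJ)/def2-SVP. Partner A has given up 0.17 e of charge at the transition state, and partner B has taken up 0.17 e of charge at the transition state. O3 carries a charge of -0.50 e on O3 at the reactant end of the path and then a charge of -0.38 e on O3 at the transition state. The forming bonds show a bond order of 0.43 for C9-C2 and a bond order of 0.33 for O3-C7. Among the bonds already present, the structure has a bond order of 1.35 for C9-N5, a bond order of 1.43 for C2-C7 and a bond order of 1.28 for N5-O3. C9-C2 stands at 43% of its change in bond order, and O3-C7 stands at 29% of its change in bond order. For the question of where the saddle point stands on the path, the two forming bonds have made 36% of their change in bond order on average. The blind forecast that the transition state would be central does not hold: this is an early transition state.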